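The forecaster reasoned from a plain contrast on seeing the two structures: a charged oxide oxygen on one side, and on the other a saturated alkane with no pi bond to help. The reaction as drawn is `C/[CH:9]=[NH+:8]\[O-:1].C[CH2:3]C>>C[CH:9]([NH:8][OH:1])[CH:3](C)C`. Partner A is `C/[CH:9]=[NH+:8]\[O-:1]`, which bears O1, N8 and C9, and partner B is `C[CH2:3]C`, which bears H3 and C3. C9 carries a methyl group and one hydrogen and is doubly bonded to N8. N8 bears a formal positive charge, a hydrogen and O1, which has a formal negative charge. C3 is the middle carbon of its chain, with two methyl groups and H3 on it. In the product C9 is joined to C3 and N8, and N8 to O1, which now carries the former H3. Two bonds form, C9-C3 and O1-H3; C3-H3 breaks, and C9-N8 drops to a single bond. The five atoms O1, N8, C9, C3 and H3 make up the ring at the transition state.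

The forecaster reasoned that this would be one concerted transfer with no intermediate. It reasoned that the two methyls on C3 should weaken the bond being broken. It argued that this carbon would still be a poor donor with no conjugation to lend. The methyl on C9 was thought to work against the forming bond. The forecaster judged that aligning a saturated bond with both ends of the dipole should push the barrier past anything a genuine pi donor would show. It expected a forming C9-C3 bond that would still be long at the transition state. It expected C3-H3 to be plainly stretched there. The forecaster concluded that the transition state would be central.

Following the reaction coordinate, the path has a single stage. The optimised saddle point has a C9-C3 distance of 2.36 Å at the transition state, set against a C9-C3 distance of 1.56 Å at the product end of the path. The blind forecast of 2.15 Å for C9-C3 at the transition state was 0.21 Å too short.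

The hydrogen in transit comes next. At C3 the path begins with a C3-H3 distance of 1.10 Å at the reactant end of the path, and the saddle point has a C3-H3 distance of 1.45 Å at the transition state. For this bond, the forecast of 1.40 Å for C3-H3 was 0.05 Å too short, which counts as a hit. The receiving atom O1 stands in the saddle point with an O1-H3 distance of 1.19 Å, to be compared with an O1-H3 distance of 0.97 Å at the product end of the path.

Reaching this geometry has a price, and the next question is how it divides between the partners. As for the convention, unless something else is named, an energy here is an electronic energy at ωB97M-V/def2-TZVP on geometries from B3LYP-D3(BJ)/def2-SVP in the gas phase, and a barrier is counted from the complex of the two partners. The electronic distortion energy of partner A at B3LYP-D3(BJ)/def2-SVP in the gas phase, 30.9 kcal/mol, is smaller than that of partner B, 38.1 kcal/mol. Against that stands an electronic interaction energy of -25.6 kcal/mol between the two distorted partners at the transition state at B3LYP-D3(BJ)/def2-SVP in the gas phase. Across the whole step the calculation arrives at a reaction energy in electronic energy between the minima at the two ends of the path at ωB97M-V/def2-TZVP//B3LYP-D3(BJ)/def2-SVP in the gas phase that comes to -12.8 kcal/mol. For the climb to the saddle point, the barrier in electronic energy above the complex of the two partners in the gas phase, always with the saddle point and the minima on both sides as optimised at B3LYP-D3(BJ)/def2-SVP, comes to 47.8 kcal/mol at B3LYP-D3(BJ)/def2-SVP, 49.6 kcal/mol at M06-2X/def2-TZVP and 49.6 kcal/mol at ωB97M-V/def2-TZVP. The blind forecast of 42.0 kcal/mol for the barrier in electronic energy above the complex of the two partners at ωB97M-V/def2-TZVP//B3LYP-D3(BJ)/def2-SVP in the gas phase was 7.6 kcal/mol too low.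

What remains is how far each bond has come. Here by bond order is meant the Wiberg bond order in the IAO basis, by charge the IAO charge, at B3LYP-D3(BJ)/def2-SVP. The computed saddle point has a C9-C3 bond order of 0.36 at the transition state, with an O1-H3 bond order of 0.50 and a C3-H3 bond order of 0.39. The two bonds at nitrogen carry a C9-N8 bond order of 1.36 and an N8-O1 bond order of 1.08. C9-C3 has made 37% of its change in bond order, and O1-H3 has made 57% of its change in bond order. C3-H3 has made 58% of its change in bond order, and C3-H3 and O1-H3 are about equally far along at the transition state. On average the three forming and breaking bonds stand at 51% of their change in bond order at the transition state. On the place of the saddle point along the path, the blind forecast that the transition state would be central holds: this is a central transition state.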